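`C[C:3]1(C)[CH:7]=[CH:5][CH:2]=[C:1](c2ccc(Cl)cc2)[S:9]1`

Which bonds have to be made and which broken, and between which labelled atoms? You find the answer by reading S9-C3 and the atoms from C1 round to C7 in this drawing: `C[C:3]1(C)[CH:7]=[CH:5][CH:2]=[C:1](c2ccc(Cl)cc2)[S:9]1>>C[C:3](C)=[CH:7]/[CH:5]=[CH:2]\[C:1](c1ccc(Cl)cc1)=[S:9]`. As drawn, from left to right, this step is a six-electron ring opening of a 2H-thiopyran, in which the bond from sulfur to the saturated ring carbon breaks, to an open-chain thiocarbonyl compound with a cis middle double bond.

Take the left side. The reactant is a six-membered ring with one sulfur atom in it. How is that ring joined up? S9 is bonded to C1 and to C3, and from C3 you pass along C7, C5 and C2 to reach C1, with double bonds between C7 and C5 and between C2 and C1. What sits on these atoms? C3 bears two methyl groups and no hydrogen. C1 bears a para-chlorophenyl group. C7, C5 and C2 bear one hydrogen each, and S9 bears nothing beyond its two ring partners.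

Now the right side. The product is an open chain, with S9 at one end and C3 at the other. On this side, C3 has three partners, the two methyl carbons and C7, and S9 has one partner, C1.

What is gone? S9-C3 breaks. What is new? You will find no bond between atoms that stood unbonded on the left. Look at the bonds of the chain instead. S9-C1 rises to a double bond, C3-C7 rises to a double bond, and C5-C2 rises to a double bond. C7-C5 drops to a single bond, and C2-C1 drops to a single bond.

The comparison is of electronic energies in the gas phase; one set of geometries, optimised at B3LYP-D3(BJ)/def2-SVP, serves both levels; reaction energies are differences between the reactant and the product, each at its lowest located minimum. This step's reaction energy reads 11.2 kcal/mol at B3LYP/def2-SVP and 13.6 kcal/mol at B3LYP-D3(BJ)/def2-SVP; that is a shift of +2.4 kcal/mol. Over 290 counted steps of this class, shifts run from +1.4 kcal/mol to +4.0 kcal/mol in eight cases of ten, with a median of +2.7 kcal/mol; among those counted, this step lies inside that span. As to a further step of the class, the estimate of the reaction energy at B3LYP-D3(BJ)/def2-SVP is the value at B3LYP/def2-SVP plus 2.7 kcal/mol, usually to within 1.3 kcal/mol, as far as that span reaches from the median; it is the shift's spread that the margin measures: how near either level comes to the true value is another matter. On this step: 11.2 kcal/mol plus 2.7 kcal/mol gives 13.9 kcal/mol; the value computed at B3LYP-D3(BJ)/def2-SVP is 13.6 kcal/mol; the difference, 0.3 kcal/mol, is inside the margin.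

How often such an estimate holds was counted on some computed cases of the class; for further cases it may hold less often.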